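How much does the barrier of this step depend on the level of theory you pick?

Let us take it slowly, and begin with the bonds that have to be made and broken, which can all be read off the reaction as drawn: `CCC[CH2:8][OH:5].FC(F)[C:1](c1ccco1)=[O:4]>>CCC[CH:8]=[O:5].FC(F)[C@@H:1](c1ccco1)[OH:4]`. H8-C1 forms and H5-O4 forms, while H8-C8 breaks and O5-H5 breaks. H8 leaves C8 for C1, and H5 leaves O5 for O4. C8-O5 rises to a double bond, and C1-O4 drops to a single bond. So the alcohol `CCCCO` ends as `CCCC=O`, and the carbonyl compound `[O:4]=[C:1](c1ccco1)C(F)F`, whose C1 carries a five-membered furan ring and a difluoromethyl group, ends as `O[C@H](c1ccco1)C(F)F`.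

The step drawn here, read from left to right, is an uncatalysed transfer of two hydrogens from an alcohol to a carbonyl group.

The saddle point and the minima on both sides were optimised at B3LYP-D3(BJ)/def2-SVP in gas phase. Every other level is a single point on those geometries. That leaves three questions for us. What does going to each other level do to the barrier? How high is the barrier at each level? And on which side of zero does the reaction energy lie at each of them?

Unless something else is named, an energy here is an electronic energy at B3LYP-D3(BJ)/def2-SVP in the gas phase and a barrier is counted from the separated molecules.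

We will take the shifts one functional after another, and one basis set after another. First, set against B3LYP-D3(BJ)/def2-SVP, B3LYP-D3(BJ)/def2-TZVP//B3LYP-D3(BJ)/def2-SVP raises the barrier, counted from the separated molecules, by 6.4 kcal/mol; both barriers are in electronic energy in the gas phase.

Then comes a pair. For the first of these, set against B3LYP-D3(BJ)/def2-SVP, PBE0-D3(BJ)/def2-SVP//B3LYP-D3(BJ)/def2-SVP lowers the barrier, counted from the separated molecules, by 2.4 kcal/mol; both barriers are in electronic energy in the gas phase. For the second, set against B3LYP-D3(BJ)/def2-SVP, PBE0-D3(BJ)/def2-TZVP//B3LYP-D3(BJ)/def2-SVP raises the barrier, counted from the separated molecules, by 2.9 kcal/mol; both barriers are in electronic energy in the gas phase.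

The last pair comes next. For the first of these, set against B3LYP-D3(BJ)/def2-SVP, M06-2X/6-31G(d)//B3LYP-D3(BJ)/def2-SVP raises the barrier, counted from the separated molecules, by 6.0 kcal/mol; both barriers are in electronic energy in the gas phase. For the second, set against B3LYP-D3(BJ)/def2-SVP, M06-2X/6-311+G(d,p)//B3LYP-D3(BJ)/def2-SVP raises the barrier, counted from the separated molecules, by 7.6 kcal/mol; both barriers are in electronic energy in the gas phase.

Now for the barriers themselves, in the same order, with the geometry's own level at the head. In the calculation the step has a 17.5 kcal/mol barrier at B3LYP-D3(BJ)/def2-SVP in the gas phase, in electronic energy, above the separated molecules. Next comes a 23.9 kcal/mol barrier at B3LYP-D3(BJ)/def2-TZVP//B3LYP-D3(BJ)/def2-SVP in the gas phase, in electronic energy, above the separated molecules. The pair after that opens with a 15.1 kcal/mol barrier at PBE0-D3(BJ)/def2-SVP//B3LYP-D3(BJ)/def2-SVP in the gas phase, in electronic energy, above the separated molecules. Its partner is a 20.4 kcal/mol barrier at PBE0-D3(BJ)/def2-TZVP//B3LYP-D3(BJ)/def2-SVP in the gas phase, in electronic energy, above the separated molecules. The last pair opens with a 23.5 kcal/mol barrier at M06-2X/6-31G(d)//B3LYP-D3(BJ)/def2-SVP in the gas phase, in electronic energy, above the separated molecules. It closes with a 25.1 kcal/mol barrier at M06-2X/6-311+G(d,p)//B3LYP-D3(BJ)/def2-SVP in the gas phase, in electronic energy, above the separated molecules.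

That leaves the other end of the path, where the aldehyde and the new alcohol stand against the two starting molecules. How do the two sides of the drawn reaction compare? Again the geometry's own level leads, and the calculation arrives at a reaction energy of -0.6 kcal/mol at B3LYP-D3(BJ)/def2-SVP in the gas phase, in electronic energy, between the separate, relaxed molecules of the two sides. Next comes a reaction energy of 0.4 kcal/mol at B3LYP-D3(BJ)/def2-TZVP//B3LYP-D3(BJ)/def2-SVP in the gas phase, in electronic energy, between the separate, relaxed molecules of the two sides. The following pair opens with a reaction energy of -1.2 kcal/mol at PBE0-D3(BJ)/def2-SVP//B3LYP-D3(BJ)/def2-SVP in the gas phase, in electronic energy, between the separate, relaxed molecules of the two sides. Its partner is a reaction energy of -0.1 kcal/mol at PBE0-D3(BJ)/def2-TZVP//B3LYP-D3(BJ)/def2-SVP in the gas phase, in electronic energy, between the separate, relaxed molecules of the two sides. The last pair opens with a reaction energy of -1.8 kcal/mol at M06-2X/6-31G(d)//B3LYP-D3(BJ)/def2-SVP in the gas phase, in electronic energy, between the separate, relaxed molecules of the two sides. It closes with a reaction energy of -2.3 kcal/mol at M06-2X/6-311+G(d,p)//B3LYP-D3(BJ)/def2-SVP in the gas phase, in electronic energy, between the separate, relaxed molecules of the two sides.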